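Which bonds are new and which are gone in the step `CNC(=O)[CH2:4][CH2:3][Se@:7](C)=[O:2]>>CNC(=O)[CH:4]=[CH2:3].C[Se:7][OH:2]`, and what margin belongs to a further step of its class?

In the reactant `CNC(=O)[CH2:4][CH2:3][Se@:7](C)=[O:2]`, C3 is a methylene carbon bonded to Se7, and Se7 carries a methyl group and a doubly bonded O2. Next to C3 stands C4, a methylene carbon that bears H4 and the carbonyl carbon of the methylamide group. Se7 is drawn as a stereocentre. The step drawn here, read from left to right, is a selenoxide syn elimination.

The product side holds two molecules: the alkene `[CH2:3]=[CH:4]C(=O)NC`, with the methylamide group on C4 and C3 as its methylene end, and `C[Se:7][OH:2]`, in which Se7 bears a methyl group and a singly bonded O2. H4 passes from C4 to O2: H4-O2 is the new bond, while H4-C4 and C3-Se7 are gone. C4-C3 rises to a double bond.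

Reaction energies are differences between the separate, relaxed molecules of the two sides; the comparison is of electronic energies in the gas phase; one set of geometries, optimised at B3LYP-D3(BJ)/def2-SVP, serves both levels. The reaction energy of this step is 5.6 kcal/mol at M06-2X/def2-TZVP, 6.4 kcal/mol at ωB97M-V/def2-TZVP: a shift of +0.8 kcal/mol. Over 99 counted steps of this class, the shift has its median at +1.0 kcal/mol; +0.6 kcal/mol to +1.4 kcal/mol holds eight of ten; this step is among those counted and lies inside that span. On a further step of the class, the reaction energy at ωB97M-V/def2-TZVP is estimated as the one at M06-2X/def2-TZVP plus 1.0 kcal/mol; 0.4 kcal/mol is the margin, as far as that span reaches from the median; that margin is on the change of level alone. Worked on this step, 5.6 kcal/mol plus 1.0 kcal/mol makes 6.6 kcal/mol; the value computed at ωB97M-V/def2-TZVP is 6.4 kcal/mol; the two values lie 0.2 kcal/mol apart, inside the margin.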